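`COC(=O)[C@@:4]12C[C@@H](Cl)[C@@H:8]([CH:5]=[CH:6]1)[O:2][C:9]2=O`

Look first at C4 in the drawing. It carries the ester group, and it is bonded to the ring carbonyl carbon C9, to the alkene carbon C6 and to a ring methylene. Now go to C8. It bears the ring oxygen O2 and the alkene carbon C5, and the carbon next to it holds the chlorine. The two-atom bridge of C9 and O2 spans C4 and C8 across a six-membered carbocycle. Here is the step as drawn: `COC(=O)[C@@:4]12C[C@@H](Cl)[C@@H:8]([CH:5]=[CH:6]1)[O:2][C:9]2=O>>COC(=O)[C:4]1=[CH:6][CH:5]=[CH:8][C@H](Cl)C1.O=[C:9]=[O:2]`. The step drawn here, read from left to right, is a retro-Diels-Alder loss of carbon dioxide from the bicyclic adduct of a 2-pyrone and an alkene.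

Which bonds change? C4-C9 breaks and C8-O2 breaks, and O2-C9 rises to a double bond as carbon dioxide leaves. In the ring, C4-C6 and C5-C8 each rise to a double bond, while C6-C5 drops to a single bond.

What should the climb cost you? The forecaster reasoned that two bonds must stretch together. It expected the ester to help by conjugating with the developing p orbital on C4. It thought the chlorine would work slightly against the loss of the carbon-oxygen bond at C8. And where should the step end? The forecaster reasoned that forming very stable carbon dioxide and opening the bicycle would pay back energy, and that the conjugated product diene should add to this, while trading two sigma bonds for two pi bonds would count against it. It expected the step to run downhill overall.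

The setting, unless another is named: electronic energy, ωB97M-V/def2-TZVP//B3LYP-D3(BJ)/def2-SVP, the gas phase, with a barrier measured from the reactant at its lowest located minimum. So how high is the saddle point? The calculation gives a 36.0 kcal/mol barrier above the reactant at its lowest located minimum, in electronic energy at ωB97M-V/def2-TZVP//B3LYP-D3(BJ)/def2-SVP in the gas phase. On the height of that climb: the blind forecast of 30.0 kcal/mol for the barrier in electronic energy above the reactant at its lowest located minimum at ωB97M-V/def2-TZVP//B3LYP-D3(BJ)/def2-SVP in the gas phase turned out 6.0 kcal/mol too low.

Is there another place to start counting? There is a second starting point. With that one, you arrive at a 36.0 kcal/mol barrier above the minimum at the reactant end of the path, in electronic energy at ωB97M-V/def2-TZVP//B3LYP-D3(BJ)/def2-SVP in the gas phase.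

Now keep the geometries and change the level. With the saddle point and the minima on both sides kept as optimised at B3LYP-D3(BJ)/def2-SVP, the barrier in electronic energy above the reactant at its lowest located minimum in the gas phase comes to 28.7 kcal/mol at B3LYP-D3(BJ)/def2-SVP, 35.9 kcal/mol at M06-2X/6-311+G(d,p), 34.1 kcal/mol at ωB97X-D/def2-TZVP and 36.0 kcal/mol at ωB97M-V/def2-TZVP. How far does that move you from the geometry's own level? Set against B3LYP-D3(BJ)/def2-SVP, M06-2X/6-311+G(d,p)//B3LYP-D3(BJ)/def2-SVP raises the barrier, counted from the reactant at its lowest located minimum, by 7.2 kcal/mol; both barriers are in electronic energy in the gas phase. Likewise, set against B3LYP-D3(BJ)/def2-SVP, ωB97X-D/def2-TZVP//B3LYP-D3(BJ)/def2-SVP raises the barrier, counted from the reactant at its lowest located minimum, by 5.4 kcal/mol; both barriers are in electronic energy in the gas phase.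

Where does the step lead? The path closes with a -10.6 kcal/mol reaction energy between the minima at the two ends of the path, in electronic energy at ωB97M-V/def2-TZVP//B3LYP-D3(BJ)/def2-SVP in the gas phase. The same two ends show a -15.9 kcal/mol reaction energy between the minima at the two ends of the path, in electronic energy at B3LYP-D3(BJ)/def2-SVP in the gas phase. Full separation brings a -8.0 kcal/mol reaction energy between the separate, relaxed molecules of the two sides, in electronic energy at ωB97M-V/def2-TZVP//B3LYP-D3(BJ)/def2-SVP in the gas phase. The blind forecast of -13.0 kcal/mol for the reaction energy in electronic energy between the separate, relaxed molecules of the two sides at ωB97M-V/def2-TZVP//B3LYP-D3(BJ)/def2-SVP in the gas phase turned out 5.0 kcal/mol too low.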